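In `C/[N:7]=[N+:4](\C)[N-:8]c1ccccc1.[CH2:9]=[CH2:6]>>C[N:7]1[N:4](C)[N:8](c2ccccc2)[CH2:6][CH2:9]1`, which bonds have to be made and broken between the labelled atoms N7, N4, N8, C9 and C6?

The step drawn here, read from left to right, is a 1,3-dipolar cycloaddition of an azimine to an alkene.

Two bonds have to be made: N7-C9 and N8-C6. What has to be broken is one bond of each drawn double bond: N7-N4 drops to a single bond, and C9-C6 drops to a single bond. Now look at the molecules that carry these bonds. The azimine is an open chain of three nitrogens. N7, at one end, carries a methyl group and is double-bonded to N4. N4, the middle nitrogen, carries the second methyl group and a formal positive charge, and it is singly bonded to N8. N8, at the other end, carries a phenyl group and a formal negative charge. The partner is ethene: C9 and C6 are two methylene ends joined by a double bond. In the product, a ring closes through N7, N4, N8, C6 and C9, with every ring bond drawn single and no formal charge on any atom.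

No structure was relaxed in a solvent model: each such model acts on the gas-phase geometries as they are; every barrier is taken from the separated molecules; barriers are told in electronic energy, at B3LYP-D3(BJ)/def2-SVP. From the gas phase to a conductor-like polarizable continuum model of acetonitrile this step's barrier goes from 5.6 kcal/mol to 9.4 kcal/mol, a shift of +3.8 kcal/mol with the change of medium. In the class as counted, 203 steps, the median of the shifts is +4.1 kcal/mol, and +1.7 kcal/mol to +6.3 kcal/mol is the span of eight in ten; this step belongs to those counted and lies within that span. Should a further step of the class come up, the barrier in the conductor-like model of acetonitrile is estimated as the one in the gas phase plus 4.1 kcal/mol, in most cases within 2.4 kcal/mol, the farthest that the span runs from its median; the margin is as wide as the shift scatters in the class and says nothing of a model's accuracy; more than half of the median shift is margin here (2.4 kcal/mol of 4.1 kcal/mol): the direction carries to a further step, the size much less so. Worked through for this step, 5.6 kcal/mol plus 4.1 kcal/mol equals 9.7 kcal/mol, beside 9.4 kcal/mol computed in the conductor-like model of acetonitrile; the two lie 0.3 kcal/mol apart, inside the margin; the barrier in the gas phase, left as it is, lies 3.8 kcal/mol from the value computed in the conductor-like model of acetonitrile.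

How often such an estimate holds was counted on some computed cases of the class; for further cases it may hold less often.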